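Which bonds have to be made and which broken between the two molecules of `C[c:2]1[n:6][n:10][cH:4][n:1][n:11]1.FC(F)(F)C(F)(F)[CH:7]=[CH2:8]>>C[C@@:2]12[N:6]=[N:10][C@@H:4]([N:1]=[N:11]1)[CH2:8][C@H:7]2C(F)(F)C(F)(F)F`?

As drawn, from left to right, this step is a Diels-Alder reaction of an azine with an alkene or allene.

Two bonds form: C2-C7 and C4-C8. Both are new on the product side. No bond is gone outright from the drawing.

What are the two molecules on the left? One is a tetrazine, a six-membered ring of two carbons and four nitrogens, with C2 and C4 opposite each other and a pair of nitrogens, N6 and N10 on one side and N1 and N11 on the other, between them. The other is a terminal alkene with its double bond between C7 and C8.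

What sits at the four reacting carbons? C2 bears a methyl group and C4 a hydrogen. C7 bears the pentafluoroethyl group and a hydrogen, and C8 is a methylene end. The methyl-bearing carbon of the ring is the one joined to the carbon with the pentafluoroethyl group.

What becomes of the drawn double bonds? C2-N11, C2-N6, N1-C4 and N10-C4 each drop to a single bond. N11-N1 and N6-N10 each rise to a double bond. C7-C8 drops to a single bond.

What stands on the right? One molecule, a bicycle with C2 and C4 as bridgeheads and three two-atom bridges between them. C2, C4 and C7 are drawn as stereocentres.

Everything here is at B3LYP-D3(BJ)/def2-SVP in the gas phase, the geometries and harmonic frequencies too; each reaction energy is the difference between the separate, relaxed molecules of the two sides: what the product side has, less what the reactant side has; throughout this class two molecules become one; each species counts as an ideal gas at 1 atm, 298.15 K. The electronic reaction energy of this step, -21.6 kcal/mol, becomes -1.4 kcal/mol in free energy: the correction amounts to +20.2 kcal/mol. By itself the entropy term is +17.1 kcal/mol: of two molecules' translation and rotation only one molecule's is left in the product; the remaining +3.1 kcal/mol of the correction comes from zero-point energy and thermal enthalpy. Over 22,021 computed steps of every class in which two molecules become one (up to 28 non-hydrogen atoms), the correction has a median of +18.1 kcal/mol, and four in five lie between +16.1 kcal/mol and +19.7 kcal/mol; a step of an unknown class can go by this: add 18.1 kcal/mol to its electronic reaction energy, give or take 2.0 kcal/mol. That margin comes from the classes counted, most of them cycloadditions, and does not hold for every class: many steps that join two molecules add only about 15 kcal/mol. Narrowed to this class (586 counted steps) the median correction is +18.7 kcal/mol and four in five fall between +17.4 kcal/mol and +20.2 kcal/mol; this step lies at the upper end of that range. On a further step of the class the estimate of the reaction energy in free energy is its electronic reaction energy plus 18.7 kcal/mol, give or take 1.5 kcal/mol (how far that range reaches from its median); the margins told here describe the correction's spread, not the reaction energy's accuracy. On this step the coarser rule gives -3.5 kcal/mol against -1.4 kcal/mol computed: 2.1 kcal/mol apart, outside the coarser rule's margin of 2.0 kcal/mol. With the class's median instead, -21.6 kcal/mol plus 18.7 kcal/mol makes -2.9 kcal/mol, 1.5 kcal/mol away from the computed -1.4 kcal/mol, inside the class's margin of 1.5 kcal/mol; of the two the class's rule lands nearer.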